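Which bonds change in the step `C[c:8]1[c:3](N)o[cH:4][cH:9]1>>C[C:8]1=[CH:9][C@@H:4]2O[C@@:3]21N`, and what barrier does that step have? As drawn, C3 carries an amino group and stands next to the ring oxygen, C8 next to it carries a methyl group, and C4 and C9 carry one hydrogen each. The steps of one class all share one pattern of changing bonds between the same elements; in this step a carbon-carbon bond forms, an aromatic carbon-carbon bond becomes a double bond, two aromatic carbon-carbon bonds become single bonds and two aromatic carbon-oxygen bonds become single bonds; the members are steps that start from one molecule, taken from a public data set and computed anew. The sorting looks at the changing bonds and at which of them share an atom, at nothing beyond in the molecule; the members hold up to 10 non-hydrogen atoms.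

The reactant `C[c:8]1[cH:9][cH:4]o[c:3]1N` is a neutral furan, a five-membered aromatic ring in which the oxygen stands between C3 and C4. These two carbons are the ones that flank the oxygen, and the new bond joins them: C3-C4 forms across the ring. C3-C8 drops to a single bond. C4-C9 drops to a single bond as well, and C8-C9 rises to a double bond. The product `C[C:8]1=[CH:9][C@@H:4]2O[C@:3]12N` is a neutral isomer of the reactant with two fused rings that share C3-C4: a three-membered ring of C3, C4 and the oxygen, and a four-membered ring of C3, C8, C9 and C4. C3 now bears the amino group, the oxygen, C4 and C8; C4 bears its hydrogen, the oxygen, C3 and C9. C8 with its methyl group and C9 with its hydrogen are the two ends of the double bond.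

In this class one molecule passes through the saddle point; level, geometries and harmonic frequencies: B3LYP-D3(BJ)/def2-SVP, gas phase; both barriers count from the minimum at the reactant end of the path. The energy that vibrations keep at absolute zero, the zero-point energy, differs between starting point and saddle point: that difference is added to the electronic barrier. The electronic barrier of this step, 90.3 kcal/mol, becomes 87.5 kcal/mol with zero-point energy: the correction amounts to -2.8 kcal/mol. -2.8 kcal/mol is the median correction over 57 of the class's steps, and -3.2 kcal/mol to -2.1 kcal/mol holds four in five of them; the step told here lies inside that range. For a further step of the class: its electronic barrier less 2.8 kcal/mol, margin 0.7 kcal/mol: enough in at least four of five counted steps. Applied here the rule yields 87.5 kcal/mol, the calculation 87.5 kcal/mol; that leaves 0.0 kcal/mol, which is inside the margin.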